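`[CH:1]#[N+:2][O-:5].COC(=O)[C:4]1=[CH:3]CCC1=O>>COC(=O)[C@@:4]12C(=O)CC[C@@H:3]1[O:5][N:2]=[CH:1]2`

`[CH:1]#[N+:2][O-:5].C[C:4]1=[CH:3]CCC1=O>>C[C@@:4]12C(=O)CC[C@@H:3]1[O:5][N:2]=[CH:1]2`

The two reactions drawn here belong to one class: read from left to right, each is a 1,3-dipolar cycloaddition of a nitrile oxide to an alkene.

Single change between the two: C4 carries a methoxycarbonyl group in the methoxycarbonyl member and a methyl group in the methyl member. Everything else in the drawings is identical. The nitrile oxide is the same small molecule in both: C1 bears one hydrogen and is triply bonded to N2, N2 carries the formal positive charge, and O5 on N2 carries the formal negative charge. The alkene partner is a cyclopentenone, a five-membered ring with a ketone, and its double bond is C4-C3. C4 sits directly next to the ketone carbon; C3 bears one hydrogen and continues into the two ring methylene groups. Two bonds form: C1-C4 and O5-C3. C4-C3 drops to a single bond, and C1-N2 drops to a double bond. No bond breaks as drawn. The changed group stands on C4, itself a reacting atom that gains the new bond to C1. Each product is a fused bicycle: a new ring of five atoms, C1, N2, O5, C3 and C4, shares C3-C4 with the cyclopentanone, and C4 is now a quaternary centre holding the changed group.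

Electronic energy and the level B3LYP-D3(BJ)/def2-SVP apply to every barrier here; the two barriers have the same kind of zero: the separated molecules; gaps of 1.0 kcal/mol or less are left uncalled; each structure is the one optimised in the gas phase, with the solvent model added by a single-point calculation.

The methoxycarbonyl member comes to a barrier of 7.4 kcal/mol in the gas phase, the methyl member to one of 10.6 kcal/mol, a gap of 3.2 kcal/mol with the methoxycarbonyl member as the lower.

The methoxycarbonyl member's barrier stands at 9.0 kcal/mol and the methyl member's at 11.7 kcal/mol in a conductor-like polarizable continuum model of toluene, a gap of 2.7 kcal/mol with the methoxycarbonyl member as the lower.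

Between the gas phase and the conductor-like model of toluene the two barriers move by +1.6 kcal/mol (the methoxycarbonyl member) and +1.1 kcal/mol (the methyl member); taken as the methyl member's barrier less the methoxycarbonyl member's, the gap is +3.2 kcal/mol in the gas phase and +2.7 kcal/mol in the conductor-like model of toluene, a move of 0.5 kcal/mol.

Taking the counted pairs of the class together, 781 pairs of 884 reactions, a barrier's move has a median size of 0.9 kcal/mol, a gap's move one of 0.2 kcal/mol, and eight of ten gaps move by no more than 0.4 kcal/mol; 445 of the pairs have a gap that is called in the gas phase: in the conductor-like model of toluene the order is kept in 420 of these, turned round in none and too close to call in 25; this pair is among those counted.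

Turning to a further pair of the class, the gap in the gas phase stands for the gap in the conductor-like model of toluene, give or take 0.4 kcal/mol in eight cases of ten; a barrier by itself moves by 0.9 kcal/mol in the median, at least twice as far as a gap (0.2 kcal/mol); the 0.4 kcal/mol comes from the spread of the gaps' moves and says nothing of the error of the continuum model.

The gap of this pair moves by 0.5 kcal/mol, which lies beyond the 0.4 kcal/mol that covers eight cases of ten; the order of the two holds, with the methoxycarbonyl member the lower in the gas phase as in the conductor-like model of toluene.

How often such an estimate holds was counted on some computed cases of the class; for further cases it may hold less often.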